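The forecaster saw the structures, the bonds that change, the level and the medium, and it saw no number of the calculation. The reaction as drawn is `c1ccc([C:8]#[N+:9][S-:2])cc1.c1cc(C[C:7]#[CH:1])co1>>c1ccc(-[c:8]2[n:9][s:2][cH:1][c:7]2Cc2ccoc2)cc1`. As drawn, from left to right, this step is a 1,3-dipolar cycloaddition of a nitrile sulfide to an alkyne. Partner A is `[S-:2][N+:9]#[C:8]c1ccccc1`, which bears S2, C8 and N9, and partner B is `[CH:1]#[C:7]Cc1ccoc1`, which bears C1 and C7. In the drawn product a five-membered ring carries the phenyl group and, through a methylene link, the furan ring. Bonds C8-C7 and S2-C1 form in this step: C8 keeps the phenyl group, C7 keeps the methylene link and C1 keeps its hydrogen.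

From these structures the forecaster reasoned toward the barrier. The phenyl group on C8 should spread the dipole and lower its energy somewhat, which would raise the barrier slightly. The forecaster thought that nitrile sulfides would stay reactive dipoles, and it judged that the alkyne would react as an unactivated partner. The methylene link to the furan ring should have a weak electronic effect. The forecaster inferred a figure for the barrier above the complex of the two partners from these points. The forecaster thought that sulfur would make a long final bond to carbon, so S2-C1 should stand longer than C8-C7 at the transition state. The two bonds should be stretched by roughly the same fraction above their final lengths. The forecaster concluded that the transition state would be central.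

Turning to the computed path, energies are given in electronic energy at ωB97M-V/def2-TZVP//B3LYP-D3(BJ)/def2-SVP in the gas phase and a barrier is counted from the complex of the two partners, unless something else is named. The path has a single stage, and its saddle point carries a single imaginary frequency of 401i cm-1. Of the stretching of the two forming bonds in the imaginary mode, C8-C7 makes up 76%, and of the stretching of the two forming bonds in the imaginary mode, S2-C1 makes up 24%.

What do the frontier orbitals of the two partners offer? Partner A brings the HOMO of partner A at -5.7 eV at B3LYP-D3(BJ)/def2-SVP and the LUMO of partner A at -1.9 eV at B3LYP-D3(BJ)/def2-SVP. Partner B brings the HOMO of partner B at -6.3 eV at B3LYP-D3(BJ)/def2-SVP and the LUMO of partner B at 0.2 eV at B3LYP-D3(BJ)/def2-SVP. Set across each other, the gap from the HOMO of partner B to the LUMO of partner A at B3LYP-D3(BJ)/def2-SVP, 4.4 eV, is smaller than the gap from the HOMO of partner A to the LUMO of partner B at B3LYP-D3(BJ)/def2-SVP, 6.0 eV.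

What does it cost to bring the partners into the geometry of the saddle point? On the side of distortion, the electronic distortion energy of partner A at B3LYP-D3(BJ)/def2-SVP in the gas phase, 15.1 kcal/mol, is larger than that of partner B, 10.2 kcal/mol. Against this stands an electronic interaction energy of -19.4 kcal/mol between the two distorted partners at the transition state at B3LYP-D3(BJ)/def2-SVP in the gas phase. The 15.1 kcal/mol of electronic energy to distort partner A, the 10.2 kcal/mol of electronic energy to distort partner B and the electronic interaction energy of -19.4 kcal/mol between them add up to the barrier of 5.9 kcal/mol in electronic energy above the separated molecules at B3LYP-D3(BJ)/def2-SVP in the gas phase. The climb from the complex comes out as an 18.5 kcal/mol barrier at ωB97M-V/def2-TZVP//B3LYP-D3(BJ)/def2-SVP in the gas phase, in electronic energy, above the complex of the two partners. The blind forecast of 19.0 kcal/mol for the barrier in electronic energy above the complex of the two partners at ωB97M-V/def2-TZVP//B3LYP-D3(BJ)/def2-SVP in the gas phase lies 0.5 kcal/mol over the calculated value and counts as a hit. The path as a whole carries a reaction energy of -75.9 kcal/mol at ωB97M-V/def2-TZVP//B3LYP-D3(BJ)/def2-SVP in the gas phase, in electronic energy, between the minima at the two ends of the path.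

The geometry of the two forming bonds comes next. The optimised saddle point has C8-C7 measuring 2.34 Å at the transition state. On this distance, the forecast of 2.28 Å for C8-C7 is 0.06 Å shorter than the calculated value and counts as a hit. The path closes with C8-C7 measuring 1.45 Å at the product end of the path. At the transition state the sulfur-carbon contact shows S2-C1 measuring 2.63 Å at the transition state. The forecast of 2.58 Å for S2-C1 is 0.05 Å shorter than the calculated value and counts as a hit. That bond finishes with S2-C1 measuring 1.72 Å at the product end of the path.

Two further measures remain, bond order and charge. By bond order is meant the Wiberg bond order in the IAO basis, by charge the IAO charge, at B3LYP-D3(BJ)/def2-SVP. Charge passes between the partners: partner A has given up 0.05 e of charge at the transition state, and partner B has taken up 0.05 e of charge at the transition state.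

How far have the bonds come? The forming bonds show a C8-C7 bond order of 0.23 at the transition state and an S2-C1 bond order of 0.27. The two triple bonds of the partners stand at a C8-N9 bond order of 2.16 and a C7-C1 bond order of 2.59. C8-C7 has covered 19% of the way to its product bond order, and S2-C1 has covered 22% of the way to its product bond order. On average the two forming bonds stand at 21% of their change in bond order. The blind forecast that the transition state would be central does not hold: the transition state is early.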